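Let us begin with what stands on the board, the two molecules with their reacting atoms marked: `CCC[NH2+:7][BH3-:8].N#CC[N:5]=[CH2:3]>>CCC[NH:7][BH2:8].N#CC[NH:5][CH3:3]`. On the left, N7 carries a propyl group and two hydrogens, one of them H7, and it is joined to B8. B8 carries three hydrogens, one of them H8. As drawn, N7 bears the formal plus charge and B8 the formal minus charge. In the second molecule, C3 is a methylene end, doubly bonded to N5, and N5 carries a methylene group that holds the cyano group.

Now we read across the arrow. H7 ends up on N5 and H8 ends up on C3, so two bonds form, H7-N5 and H8-C3, and two break, H7-N7 and B8-H8. C3-N5 drops to a single bond. As drawn, from left to right, this step is a transfer of two hydrogens from an amine borane to an imine.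

The saddle point and the minima on both sides were optimised at B3LYP-D3(BJ)/def2-SVP, and every other level we use today is a single point on those geometries. The level here is B3LYP-D3(BJ)/def2-SVP in the gas phase and the kind of energy electronic energy, save where another is named; a barrier is measured from the separated molecules.

So what do we want to ask of this one saddle point? How high does it stand above the separated molecules at each level? How high does it stand above the complex of the two partners? And what separates the two sides of the equation at each level?

We leave the geometries alone and change the level, taking the shifts before the barriers. For the first single point, going from B3LYP-D3(BJ)/def2-SVP to B3LYP/6-31G(d)//B3LYP-D3(BJ)/def2-SVP, in electronic energy in the gas phase, raises the barrier, counted from the separated molecules, by 10.6 kcal/mol. For the second, going from B3LYP-D3(BJ)/def2-SVP to M06-2X/def2-TZVP//B3LYP-D3(BJ)/def2-SVP, in electronic energy in the gas phase, raises the barrier, counted from the separated molecules, by 6.8 kcal/mol.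

Now for the barriers themselves, in the same order. The first single point gives a barrier above the separated molecules, in electronic energy at B3LYP/6-31G(d)//B3LYP-D3(BJ)/def2-SVP in the gas phase that comes to 11.7 kcal/mol. The second gives a barrier above the separated molecules, in electronic energy at M06-2X/def2-TZVP//B3LYP-D3(BJ)/def2-SVP in the gas phase that comes to 7.9 kcal/mol.

Then we return to the level of the geometries, where the calculation has a barrier above the separated molecules, in electronic energy at B3LYP-D3(BJ)/def2-SVP in the gas phase that comes to 1.1 kcal/mol. The two partners also meet in a complex, and we can count from there as well, which gives a barrier above the complex of the two partners, in electronic energy at B3LYP-D3(BJ)/def2-SVP in the gas phase that comes to 14.9 kcal/mol. Counted from the complex of the two partners the barrier in electronic energy at B3LYP-D3(BJ)/def2-SVP in the gas phase is 13.8 kcal/mol higher than counted from the separated molecules. One caution: in a basis of this size each partner borrows the other's basis functions once the two are close, which lowers the complex and the transition state by a few kcal/mol against the separated molecules (basis-set superposition).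

That leaves the two ends of the equation, with the molecules relaxed and apart. The first single point yields a reaction energy of -32.4 kcal/mol between the separate, relaxed molecules of the two sides, in electronic energy at B3LYP/6-31G(d)//B3LYP-D3(BJ)/def2-SVP in the gas phase. The second yields a reaction energy of -34.2 kcal/mol between the separate, relaxed molecules of the two sides, in electronic energy at M06-2X/def2-TZVP//B3LYP-D3(BJ)/def2-SVP in the gas phase. The level of the geometries yields a reaction energy of -34.1 kcal/mol between the separate, relaxed molecules of the two sides, in electronic energy at B3LYP-D3(BJ)/def2-SVP in the gas phase.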